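B: How high is the barrier of this step: `CO[C@@](c1cn([C@@H]2O[C@H](CO)[C@@H](O)[C@H]2O)c2ncnc(N)c12)([O-:8])[NH+:4]1CCCC1.c1cc[nH:2][c:7](=[O:9])c1>>CO[C@@](c1cn([C@@H]2O[C@H](CO)[C@@H](O)[C@H]2O)c2ncnc(N)c12)([OH:8])[N:4]1CCCC1.c1cc[n:2][c:7]([OH:9])c1`?

A: What happens here is a proton relay by way of 2-pyridone that turns a zwitterionic tetrahedral adduct into the neutral one.

B: Which bonds have to change?

A: Two bonds form, O8-H2 and H4-O9, and two break, N4-H4 and N2-H2. In the substrate, N4 carries a formal plus charge and bears H4, while O8 carries a formal minus charge. Both atoms sit on one carbon, which also holds a methoxy group and the fused ring system. In the pyridone, N2 bears H2, and C7, next to N2, is double-bonded to O9. On the right-hand side both charges are gone, the former H2 sits on O8 and the former H4 on O9, and O9-C7 drops to a single bond.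

B: So each nitrogen gives up a hydrogen, and each oxygen takes one. What do the two breaking bonds measure in the reactant?

A: The calculation gives an N4-H4 length of 1.04 Å at the start of the path, beside N2-H2 at 1.05 Å at the path's start.

B: Which of them is the longer at the transition state?

A: N4-H4 in the transition state, 1.09 Å, is shorter than N2-H2, 1.35 Å.

B: And which of the two new bonds?

A: H4-O9 in the transition state, 1.53 Å, is longer than O8-H2, 1.15 Å.

B: What do those two new bonds measure in the product?

A: There the optimised structure shows O8-H2 measuring 0.99 Å at the path's product end, beside H4-O9 of length 1.01 Å in the path's last minimum.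

B: Do the bond orders at the saddle point tell the same about each hydrogen?

A: Bond orders are of Wiberg's kind, computed with GFN2-xTB. For H2, the structure has a bond order of 0.36 for N2-H2 at the transition state, beside a bond order of 0.51 for O8-H2. For H4, it has a bond order of 0.72 for N4-H4, beside a bond order of 0.17 for H4-O9.

B: And the carbon-oxygen bond of the pyridone?

A: That one shows a bond order of 1.40 for O9-C7.

B: Back to my question: how high is it?

A: Barriers count from the reactant-side minimum, in gas-phase free energy (low modes treated after Grimme, at 298 K and 1 atm), if nothing else is said; in that minimum the molecules form one complex. The neural network potential OrbMol v2 produced both geometries and energies. This step has a barrier that comes to 1.6 kcal/mol. A single initial conformer stands behind the barrier.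

B: And where does the step end?

A: It comes with a reaction energy of -0.1 kcal/mol between the two end minima, the products lying together as one complex. The potential imitates ωB97M-V with def2-TZVPD. A shift fitted to DFT on related steps lowered the energy of the saddle point by three tenths of a kcal/mol.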